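`COCN=[C:8]=[N:5]COC.C[C:4](=[O:2])[OH:6]`

A methoxymethyl group sits on each nitrogen of the carbodiimide `COCN=[C:8]=[N:5]COC`, whose central carbon is C8 and whose labelled nitrogen is N5; a methyl group sits on the carboxyl carbon C4 of acetic acid `C[C:4](=[O:2])[OH:6]`, where O2 is the carbonyl oxygen and O6 the hydroxyl oxygen that bears H6. The reaction as drawn is `COCN=[C:8]=[N:5]COC.C[C:4](=[O:2])[OH:6]>>COC/N=[C:8](/[NH:5]COC)[O:2][C:4](C)=[O:6]`, with the single molecule `COC/N=[C:8](/[NH:5]COC)[O:2][C:4](C)=[O:6]` on the product side. The step drawn here, read from left to right, is an addition of a carboxylic acid to a carbodiimide over a ring of six, giving the O-acylisourea. Two bonds are new on the product side. The C8-O2 bond forms between the carbonyl oxygen of the acid and the central carbon of the carbodiimide, and the N5-H6 bond forms at the labelled nitrogen. One bond is gone: O6-H6 breaks, which leaves O6 without its hydrogen. N5-C8 drops to a single bond, so N5 is an amine-type nitrogen on the product side. O2-C4 drops to a single bond and C4-O6 rises to a double bond, so the two oxygens of the acid exchange roles: O6 is the carbonyl oxygen of the acetyl group on the product side, and O2 is the oxygen that bridges C4 and C8. The class is one in which two molecules become one; both reaction energies are taken between the separate, relaxed molecules of the two sides, the reactant side's energy being taken off the product side's; the geometries, the harmonic frequencies and the energies all come from one level, B3LYP-D3(BJ)/def2-SVP in the gas phase; 298.15 K, every species an ideal gas at 1 atm. This step's reaction energy is -23.4 kcal/mol in electronic energy and -7.6 kcal/mol in free energy: a correction of +15.8 kcal/mol. +13.7 kcal/mol is the entropy term by itself: two freely moving molecules have become one, which trades translation and rotation for vibration; the rest of the correction, +2.1 kcal/mol, is zero-point energy and thermal enthalpy. Across all classes, over 22,021 computed steps in which two molecules become one (none larger than 28 non-hydrogen atoms), the median correction is +18.1 kcal/mol, four in five from +16.1 kcal/mol to +19.7 kcal/mol; where no class is known, add 18.1 kcal/mol to the electronic reaction energy and keep a margin of 2.0 kcal/mol. That count is mostly of cycloadditions, though, and a whole class of any kind can lie outside its margin, often at about 15 kcal/mol. Set apart as this class, 49 counted steps show a median correction of +15.1 kcal/mol, with +14.5 kcal/mol to +16.5 kcal/mol for four in five; the step told here stands inside that range. The reaction energy in free energy of a further step of this class is estimated by its electronic reaction energy plus 15.1 kcal/mol, the margin being 1.4 kcal/mol (how far that range reaches from its median); what the margin covers is the correction's spread, not the error of a reaction energy. For this step the count of molecules alone leads to -5.3 kcal/mol, the calculation to -7.6 kcal/mol: a gap of 2.3 kcal/mol, outside the count's margin of 2.0 kcal/mol. By the class's rule the estimate is -23.4 kcal/mol plus 15.1 kcal/mol, or -8.3 kcal/mol: a gap of 0.7 kcal/mol to the computed -7.6 kcal/mol, inside that rule's margin of 1.4 kcal/mol; here the class's rule comes nearer.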